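`C[CH2:7][S:6][S@:5](c1ccccc1Cl)=[O:1]`

Notes for later. The ring in which the bonds change holds five atoms, in this order round the ring: C7, S6, S5, O1, H7. As drawn, the reaction is `C[CH2:7][S:6][S@:5](c1ccccc1Cl)=[O:1]>>C[CH:7]=[S:6].Clc1ccccc1[S:5][OH:1]`. The step drawn here, read from left to right, is a syn elimination of a thiosulfinate over five centres, giving a thiocarbonyl compound and a sulfenic acid.

Reading the reactant `C[CH2:7][S:6][S@@:5](=[O:1])c1ccccc1Cl` atom by atom: C7 carries a methyl group, H7 and S6, so an ethyl group sits on S6. S6 is joined to S5. S5 carries O1 and a benzene ring, with the chlorine on the ring carbon next to the one bound to S5. On the right-hand side, C7 and S6 appear in the thiocarbonyl compound `CC=S`, and the chlorinated ring stays on S5 in the sulfenic acid `OSc1ccccc1Cl`. Neither side of the drawing has a formal charge.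

Now the bonds. H7-O1 forms. H7-C7 breaks. S6-S5 breaks. That makes one new bond and two lost ones, all inside the ring. C7-S6 rises to a double bond, and S5-O1 drops to a single bond, so those two atom pairs stay joined. Counting neighbours helps me keep this straight: C7 goes from four to three, S6 from two to one, S5 from three to two, and O1 from one to two. The methyl group and the chlorine are bystanders in the drawing.

Before any energies, the conventions. Unless something else is named, barriers are counted from the minimum at the reactant end of the path and given in electronic energy, in the gas phase, at B3LYP-D3(BJ)/def2-SVP. Charges are IAO charges and bond orders are Wiberg bond orders in the IAO basis.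

The atoms to look at along the path are H7, C7 and O1, then S6 and S5. 24% of the way along the stretch of the path in which the bonds change, the electronic energy at B3LYP-D3(BJ)/def2-SVP in the gas phase lies 4.3 kcal/mol above the minimum at the reactant end of the path; H7-O1 measures 1.84 Å (bond order 0.08), H7-C7 measures 1.11 Å (0.86), S6-S5 measures 2.43 Å (0.64).

Where does the transition state lie? The transition state lies at 55% of the stretch of the path in which the bonds change.

How far have the bond changes come at the transition state? Judged by how far the bond changes have come at the transition state, 55% on average (under 40% early, over 60% late), the transition state is central; the per cent of the stretch says where it lies on the way, which is another measure. The path runs in one stage.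

At the transition state, the labels to read are H7-O1, H7-C7 and S6-S5 once again. 55% of the way along the stretch of the path in which the bonds change, the electronic energy at B3LYP-D3(BJ)/def2-SVP in the gas phase lies 16.5 kcal/mol above the minimum at the reactant end of the path; H7-O1 measures 1.23 Å (bond order 0.46), H7-C7 measures 1.38 Å (0.42), S6-S5 measures 2.61 Å (0.38). The path goes on beyond the point at 55% of that stretch: the energy there is still 14.6 kcal/mol above the minimum at the product end of the path. The step comes with a 1.9 kcal/mol reaction energy in electronic energy between the minima at the two ends of the path at B3LYP-D3(BJ)/def2-SVP in the gas phase.

How high is the climb to the transition state? The calculation arrives at a barrier that comes to 16.5 kcal/mol in electronic energy above the minimum at the reactant end of the path at B3LYP-D3(BJ)/def2-SVP in the gas phase. Right beside it stands a barrier that comes to 28.1 kcal/mol in electronic energy above the minimum at the reactant end of the path at ωB97M-V/def2-TZVP//B3LYP-D3(BJ)/def2-SVP in the gas phase. The def2-SVP basis is too small for the bonds of oxidised sulfur. B3LYP-D3(BJ)/def2-SVP puts this step's reaction energy too low: on the same geometries ωB97M-V/def2-TZVP gives +10.6 kcal/mol.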